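`CC[C:3](C)=[N+:7]=[N-:8].COC(=O)C[C:2]#[CH:4]`

Which of the bonds C3-C2, N8-C4, C3-N7 and C2-C4 have to be made, and which have to give way, in `CC[C:3](C)=[N+:7]=[N-:8].COC(=O)C[C:2]#[CH:4]>>CC[C@@:3]1(C)[N:7]=[N:8][CH:4]=[C:2]1CC(=O)OC`? As drawn, from left to right, this step is a 1,3-dipolar cycloaddition of a diazo compound to an alkyne.

What stands on the left? In `CC[C:3](C)=[N+:7]=[N-:8]`, C3 carries a methyl group and an ethyl group and is double-bonded to N7. N7 bears a formal positive charge, and N8, at the end of the chain, bears a formal negative charge. The partner `COC(=O)C[C:2]#[CH:4]` has a triple bond between C2 and C4. C4 carries a hydrogen, and C2 carries a methylene group that leads on to a methyl ester.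

What stands on the right? The product `CC[C@@:3]1(C)[N:7]=[N:8][CH:4]=[C:2]1CC(=O)OC` is a ring of five atoms, C3, N7, N8, C4 and C2, with no formal charge on any atom. A double bond joins N7 to N8. C3 bears four different groups and is drawn with one configuration.

What happens to the bonds? Two bonds form. C3-C2 closes between the diazo carbon and the alkyne carbon that bears the methylene group. N8-C4 closes between the end nitrogen and the alkyne carbon that bears the hydrogen. C3-N7 drops to a single bond, and C2-C4 drops to a double bond.

A reaction energy is the difference between the separate, relaxed molecules of the two sides; one set of geometries, optimised at B3LYP-D3(BJ)/def2-SVP, serves both levels; electronic energies in the gas phase are used throughout. At B3LYP-D3(BJ)/def2-SVP this step's reaction energy is -59.6 kcal/mol; at ωB97M-V/def2-TZVP it is -61.9 kcal/mol; that is a shift of -2.3 kcal/mol. For this class (479 counted steps), shifts run from -4.2 kcal/mol to -0.6 kcal/mol in eight cases of ten, with a median of -2.4 kcal/mol; this step, one of those counted, lies inside that span. On a further step of the class, its reaction energy at B3LYP-D3(BJ)/def2-SVP less 2.4 kcal/mol stands for the one at ωB97M-V/def2-TZVP, give or take 1.8 kcal/mol (how far that span reaches from its median); what the margin covers is the shift's spread among the counted steps, not the error of either level. This step by the rule: -59.6 kcal/mol less 2.4 kcal/mol comes to -62.0 kcal/mol; the calculation at ωB97M-V/def2-TZVP has -61.9 kcal/mol, 0.1 kcal/mol away, inside the margin.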